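Student: What exactly changes between the two sides of this step?

Tutor: Begin with the groups at the reacting atoms, as they are drawn: `c1cc[c:8]([O:9]/[CH:7]=[N:4]/C2CCC2)cc1>>c1cc[c:8]([N:4](C2CCC2)[CH:7]=[O:9])cc1`. As drawn, from left to right, this step is a Chapman rearrangement. On the left stands an imidate. C8 is a carbon of a phenyl ring, and it carries O9. O9 links C8 to C7, which bears one hydrogen and a double bond to N4. N4 has one further neighbour, a carbon of the cyclobutyl group. On the right stands a formamide, an amide whose carbonyl carbon bears a hydrogen. N4 holds three carbons here: C8 of the phenyl ring, that same carbon of the cyclobutyl group, and C7. C7 bears its hydrogen and a double bond to O9, and O9 has no other neighbour. Now the bonds, taken between the labelled atoms. On the product side C8-N4 is the new bond, and C8-O9 is gone. O9-C7, a single bond on the left, rises to a double bond. C7-N4, a double bond on the left, drops to a single bond.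

Electronic energies in the gas phase are used throughout; each reaction energy is taken between the reactant and the product, each at its lowest located minimum; one set of geometries, optimised at B3LYP-D3(BJ)/def2-SVP, serves both levels. This step's reaction energy reads -18.5 kcal/mol at M06-2X/def2-TZVP and -19.4 kcal/mol at ωB97M-V/def2-TZVP, a shift of -0.9 kcal/mol. Over 151 counted steps of this class, the same change of level shifts the reaction energy by -1.2 kcal/mol in the median, by -1.7 kcal/mol to -0.7 kcal/mol in eight of ten; this step is among those counted and lies inside that span. As to a further step of the class, the reaction energy at ωB97M-V/def2-TZVP is estimated as the one at M06-2X/def2-TZVP less 1.2 kcal/mol, with a margin of 0.5 kcal/mol, that span's farthest reach from its median; it is the shift's spread that the margin measures: how near either level comes to the true value is another matter. This step by the rule: -18.5 kcal/mol less 1.2 kcal/mol comes to -19.7 kcal/mol; the value computed at ωB97M-V/def2-TZVP is -19.4 kcal/mol, a gap of 0.3 kcal/mol, inside the margin.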